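What happens to the bonds in this step, and what allowance does its barrier need when it comes from a different kind of calculation?

Look at what sits on the reacting atoms in the drawing: `COC(OC)[C:4]#[N+:2][CH-:9][C:8](C#N)=[CH2:5]>>COC(OC)[C:4]1=[N:2][CH:9]=[C:8](C#N)[CH2:5]1`. C4 carries a dimethoxymethyl group, and C8 carries a cyano group and stands next to the methylene end C5. As drawn, from left to right, this step is a 1,5-electrocyclisation of a C-vinyl nitrile ylide.

The reactant holds an open chain of five atoms running from C4 to C5. C4 is triply bonded to N2, which bears the formal positive charge. N2 is joined to C9, a carbon with one hydrogen and the formal negative charge. C9 is joined to C8, and C8 is doubly bonded to C5. The two ends of this chain meet: C4-C5 forms. C4-N2 drops to a double bond, C8-C5 drops to a single bond, and C9-C8 rises to a double bond. The product is neutral, with a five-membered ring of four carbons and one nitrogen. C4 now bears C5, and C5 is a ring methylene.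

The geometries come from B3LYP-D3(BJ)/def2-SVP; the barriers, electronic energies in the gas phase, count from the reactant at its lowest located minimum. -1.5 kcal/mol: by so much this step's barrier moves from B3LYP/def2-SVP, 13.3 kcal/mol, to B3LYP-D3(BJ)/def2-SVP, 11.8 kcal/mol. Computed alike, 145 steps of its class show a median move of -1.1 kcal/mol; the middle eight tenths reach from -2.5 kcal/mol to -0.3 kcal/mol: this step lies inside that span. The steps scatter around the class's median move, -1.1 kcal/mol, by more than its size, so mind the allowance first; on a next step computed alike the B3LYP/def2-SVP barrier and the class's median together estimate the barrier that B3LYP-D3(BJ)/def2-SVP would give, allowance 1.4 kcal/mol: eight of ten or more of the steps counted came within the allowance. Left as it stands, this step's 13.3 kcal/mol at B3LYP/def2-SVP lies 1.5 kcal/mol from its barrier at B3LYP-D3(BJ)/def2-SVP; the sum comes to 12.2 kcal/mol with the median, 0.4 kcal/mol away: within the allowance. This step is not among the 145 steps counted.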